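`O=c1o[cH:5][cH:6][cH:9][c:8]1F.COB(OC)[C:3]#[CH:1]>>COB(OC)[C:3]1=[CH:1][C@@H:5]2OC(=O)[C@@:8]1(F)[CH:9]=[CH:6]2`

`O=c1o[cH:5][cH:6][cH:9][c:8]1F.[CH:3]#[CH:1]>>O=C1O[C@H:5]2[CH:6]=[CH:9][C@:8]1(F)[CH:3]=[CH:1]2`

One class holds both reactions shown: taken from left to right as drawn, either one is a Diels-Alder reaction of a 2-pyrone with an alkyne.

One change separates the two: C3 carries a dimethoxyboryl group in the dimethoxyboryl member and a hydrogen in the hydrogen member. Left-hand side, both members: the fluorinated pyrone, a six-membered ring of the ring oxygen, the carbonyl carbon, C8, C9, C6 and C5, with the fluorine on C8, plus an alkyne whose carbons are C3 and C1. C1 is the terminal carbon and carries a hydrogen. Right-hand side, both members: one molecule, a bridged bicycle with C5 and C8 as bridgeheads. Three two-atom bridges link them: C6 and C9, C3 and C1, the ring oxygen and the carbonyl carbon.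

New on the right: C8-C3 and C5-C1, two bonds that the left-hand side lacks. No link between two atoms is gone. As drawn, C3-C1 is triple on the left and double on the right, C9-C6 rises to a double bond, and C8-C9 and C6-C5 each drop to a single bond.

The varied group sits directly on C3, an atom whose bonds change, on both sides of the arrow. On the left, C3 is an alkyne carbon. On the right, it is a ring alkene carbon bonded to C8 and C1, so the group stands next to both C1 and the fluorine-bearing C8.

Reactants and products keep the structures optimised at B3LYP-D3(BJ)/def2-SVP, at whichever level their energy is computed; gas phase and electronic energy are common to the four reaction energies; a reaction energy is, for both members, the difference between the separate, relaxed molecules of the two sides, left-hand side subtracted from right-hand side; a difference of 1.0 kcal/mol or less is too close to call; above that, the lower reaction energy is the more negative or less positive one.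

At B3LYP-D3(BJ)/def2-SVP the dimethoxyboryl member shows a reaction energy of -35.7 kcal/mol, the hydrogen member one of -38.7 kcal/mol; the two differ by 3.0 kcal/mol, with the hydrogen member the lower.

The reaction energies at B3LYP-D3(BJ)/def2-TZVP are -27.4 kcal/mol (the dimethoxyboryl member) and -32.5 kcal/mol (the hydrogen member), so that the hydrogen member lies 5.1 kcal/mol lower.

Run the hydrogen member's reaction forwards and the dimethoxyboryl member's backwards, on paper: the energy of that exchange is the hydrogen member's reaction energy less the dimethoxyboryl member's.

From B3LYP-D3(BJ)/def2-SVP to B3LYP-D3(BJ)/def2-TZVP, +8.3 kcal/mol is the shift of the dimethoxyboryl member's reaction energy and +6.2 kcal/mol that of the hydrogen member's; the difference between the two changes by 2.1 kcal/mol, from -3.0 kcal/mol to -5.1 kcal/mol.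

For this class the count runs over 533 pairs, which draw on 315 reactions: the median shift of a reaction energy is 7.0 kcal/mol in size, the median change of a difference 0.5 kcal/mol; eight in ten differences change by 1.0 kcal/mol or less; of 414 pairs with a lower member at B3LYP-D3(BJ)/def2-SVP, that member is still the lower at B3LYP-D3(BJ)/def2-TZVP in 377, the other one in none, and the call is too close in 37; this pair is part of that count.

If the pair is a new one of this class, take the difference as it stands at B3LYP-D3(BJ)/def2-SVP and use that value at B3LYP-D3(BJ)/def2-TZVP: eight pairs out of ten stay within 1.0 kcal/mol; in 377 of the 414 ranked pairs the lower member stays the same; for a single reaction energy the median shift is 7.0 kcal/mol, two times the difference's 0.5 kcal/mol or more; whether either level is right in itself, these counts do not say.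

In this pair the difference changes by 2.1 kcal/mol, outside the rule's 1.0 kcal/mol; the hydrogen member stays the lower member, at B3LYP-D3(BJ)/def2-SVP and at B3LYP-D3(BJ)/def2-TZVP.

How often such an estimate holds was counted on some computed cases of the class; for further cases it may hold less often.

B3LYP-D3(BJ)/def2-TZVP puts the reaction energies too high: on the same geometries ωB97M-V/def2-TZVP gives -36.8 kcal/mol for the dimethoxyboryl member and -40.9 kcal/mol for the hydrogen member.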